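Notes to self on this step. The forecaster could see the structures, the bonds that change, the level, the medium and what was asked. It could see no number from the calculation.

The step as drawn: `C[Si](C)(C)C[CH:8]=[N+:9]([O-])[O-].[CH2:1]=[O:7]>>C[Si](C)(C)C[C@@H:8]([N+:9](=O)[O-])[CH2:1][O-:7]`. As drawn, from left to right, this step is an addition of a nitronate to an aldehyde, the carbon-carbon step of the Henry reaction. Partner A is `C[Si](C)(C)C[CH:8]=[N+:9]([O-])[O-]`, which bears C8 and N9, and partner B is `[CH2:1]=[O:7]`, which bears C1 and O7.

Reading the drawing: C8 is double-bonded to N9 and carries the trimethylsilylmethyl group, and N9 carries two oxygens. C1 is double-bonded to O7 and otherwise has only hydrogens. C8-C1 is the one new bond as drawn. On the product side C8-N9 drops to a single bond, one N9-O bond rises to a double bond, C1-O7 drops to a single bond, and O7 bears the negative charge.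

Now the forecaster's line of thought, kept short. The forecaster reasoned that C8 would act as the carbon nucleophile and attack C1. The forecaster expected partner B to accept that nucleophile readily, with nothing on C1 to temper it. Some cost should remain all the same, since charge would have to be localized at C8 and that carbon pyramidalized. That cost should keep the barrier from vanishing. The forecaster expected a clearly exergonic step with a very reactive electrophile, and it reasoned that the transition state should come before much bond formation. The forecaster concluded that the transition state would be early, with C8-C1 still long.

On to the calculation, starting with the isolated partners. Which pair of frontier orbitals sits closer in energy? The gap from the HOMO of partner A to the LUMO of partner B at B3LYP-D3(BJ)/ma-def2-SVP (with p functions on hydrogen), 3.3 eV, is smaller than the gap from the HOMO of partner B to the LUMO of partner A at B3LYP-D3(BJ)/ma-def2-SVP (with p functions on hydrogen), 7.6 eV. The two orbitals of the narrow pair are the HOMO of partner A at -4.9 eV at B3LYP-D3(BJ)/ma-def2-SVP (with p functions on hydrogen) and the LUMO of partner B at -1.7 eV at B3LYP-D3(BJ)/ma-def2-SVP (with p functions on hydrogen).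

Energies next. What follows is free energy (harmonic, 1 M) at ωB97M-V/def2-TZVP on geometries from B3LYP-D3(BJ)/ma-def2-SVP (with p functions on hydrogen) in a conductor-like polarizable continuum model of dimethyl sulfoxide wherever nothing else is named, with each barrier counted from the complex of the two partners; the geometries were optimised in that medium too.

What does each partner pay to get into shape for the saddle point? The electronic distortion energy of partner B at B3LYP-D3(BJ)/ma-def2-SVP (with p functions on hydrogen) in a conductor-like polarizable continuum model of dimethyl sulfoxide, 8.1 kcal/mol, is larger than that of partner A, 5.7 kcal/mol. Set against those two costs, the calculation has an electronic interaction energy of -18.2 kcal/mol between the two distorted partners at the transition state at B3LYP-D3(BJ)/ma-def2-SVP (with p functions on hydrogen) in a conductor-like polarizable continuum model of dimethyl sulfoxide.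

And how high is the climb from the complex? The computed answer is a 5.5 kcal/mol barrier in free energy (harmonic, 1 M) above the complex of the two partners at ωB97M-V/def2-TZVP//B3LYP-D3(BJ)/ma-def2-SVP (with p functions on hydrogen) in a conductor-like polarizable continuum model of dimethyl sulfoxide. The blind forecast of 9.0 kcal/mol for the barrier in free energy (harmonic, 1 M) above the complex of the two partners at ωB97M-V/def2-TZVP//B3LYP-D3(BJ)/ma-def2-SVP (with p functions on hydrogen) in a conductor-like polarizable continuum model of dimethyl sulfoxide was 3.5 kcal/mol too high. Across the whole step, the two minima are separated by a reaction energy of -1.0 kcal/mol in free energy (harmonic, 1 M) between the minima at the two ends of the path at ωB97M-V/def2-TZVP//B3LYP-D3(BJ)/ma-def2-SVP (with p functions on hydrogen) in a conductor-like polarizable continuum model of dimethyl sulfoxide.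

Now the geometry of the new bond. The optimised saddle point has a C8-C1 distance of 2.05 Å at the transition state. The forecast of 2.08 Å for C8-C1 was 0.03 Å too long, which counts as a hit. The path then ends with a C8-C1 distance of 1.61 Å at the product end of the path.

What remains is how the charges shift and where the saddle point stands on the path. By bond order is meant the Wiberg bond order in the IAO basis, by charge the IAO charge, at B3LYP-D3(BJ)/ma-def2-SVP (with p functions on hydrogen). The two reacting carbons open the path with a charge of -0.16 e on C8 at the reactant end of the path and a charge of 0.14 e on C1. Next come a charge of -0.13 e on C8 at the transition state and a charge of 0.08 e on C1.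

How far have the bonds moved by that point? The saddle point carries C8-C1 with a bond order of 0.42, along with C8-N9 with a bond order of 1.20 and C1-O7 with a bond order of 1.53. C8-C1 has made 42% of its change in bond order. The blind forecast that the transition state would be early does not hold: the transition state is central.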